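`[CH:3]#[N+:7][NH-:1].COC(=O)[CH:8]=[C:4](C)C`

Five atoms make up the ring in which the bonds change: C3, N7 and N1 from one partner, C4 and C8 from the other. The reaction as drawn, with labels on these atoms, is `[CH:3]#[N+:7][NH-:1].COC(=O)[CH:8]=[C:4](C)C>>COC(=O)[C@@H:8]1[NH:1][N:7]=[CH:3][C:4]1(C)C`.

As drawn, from left to right, this step is a 1,3-dipolar cycloaddition of a nitrile imine to an alkene.

One partner, `[CH:3]#[N+:7][NH-:1]`, is a chain of three heavy atoms. C3 carries one hydrogen and is drawn with a triple bond to N7. N7 bears the formal positive charge, and N1 carries one hydrogen and the formal negative charge. The other partner, `COC(=O)[CH:8]=[C:4](C)C`, has a double bond between C8 and C4. C8 bears the ester group and one hydrogen, and C4 bears two methyl groups.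

The product as drawn is `COC(=O)[C@@H:8]1[NH:1][N:7]=[CH:3][C:4]1(C)C`, a five-membered ring that runs through C3, N7, N1, C8 and C4. Two bonds form: C3-C4 and N1-C8. C4-C8 drops to a single bond. C3-N7 is drawn as a double bond in the ring. N1 keeps its hydrogen, C4 keeps its two methyl groups, C8 keeps its ester group, and both formal charges are gone.

Energies enter with the path, read from the reactant end. Barriers are counted from the complex of the two partners; unless something else is named they are given in electronic energy, in the gas phase, at B3LYP-D3(BJ)/def2-SVP. Charges are IAO charges and bond orders are Wiberg bond orders in the IAO basis. The atoms to look at are C3 with C4, the pair of one new bond, and N1 with C8, the pair of the other. In the calculation, at 3% of the stretch of the path in which the bonds change the electronic energy at B3LYP-D3(BJ)/def2-SVP in the gas phase is 8.6 kcal/mol above the complex of the two partners, with C3-C4 at 2.60 Å (bond order 0.07), N1-C8 at 2.75 Å (0.04).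

Where does the transition state lie? The transition state comes at 30% of the stretch of the path in which the bonds change. Judged by how far the bond changes have come, the transition state is early.

How high does the transition state stand? The calculation finds a barrier in electronic energy above the complex of the two partners at B3LYP-D3(BJ)/def2-SVP in the gas phase that comes to 13.4 kcal/mol. Beside it stands a barrier in electronic energy above the complex of the two partners at ωB97M-V/def2-TZVP//B3LYP-D3(BJ)/def2-SVP in the gas phase that comes to 14.4 kcal/mol.

Do C3-C4 and N1-C8 change together or one after the other? Along the path C3-C4 changes before N1-C8. C3-C4 is half changed at 40% of the stretch of the path in which the bonds change, and N1-C8 is half changed at 57% of that stretch. The path has a single stage.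

The same two pairs of atoms, C3 with C4 and N1 with C8, are the ones to read once more. Along the computed path, at 74% of the stretch of the path in which the bonds change the electronic energy at B3LYP-D3(BJ)/def2-SVP in the gas phase is 14.2 kcal/mol below the complex of the two partners, with C3-C4 at 1.59 Å (bond order 0.91), N1-C8 at 2.04 Å (0.67).

The point at 74% of that stretch is not the path's end: its energy stands 34.3 kcal/mol above the minimum at the product end of the path. The step comes with a -48.5 kcal/mol reaction energy in electronic energy between the minima at the two ends of the path at B3LYP-D3(BJ)/def2-SVP in the gas phase. B3LYP-D3(BJ)/def2-SVP puts this step's reaction energy too high: on the same geometries ωB97M-V/def2-TZVP gives -58.0 kcal/mol.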